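I take the step as drawn: `COC(=O)[N-:2]/[N+:8](C)=[N:4]/C.C[C:9]#[C:6]C(F)F>>COC(=O)[N:2]1[N:8](C)[N:4](C)[C:9](C)=[C:6]1C(F)F`. The forecaster thought the chain of three nitrogens a reactive dipole with high-lying frontier orbitals. The step drawn here, read from left to right, is a 1,3-dipolar cycloaddition of an azimine to an alkyne. Partner A is `C/[N:4]=[N+:8](\C)[N-:2]C(=O)OC`, which bears N2, N4 and N8, and partner B is `C[C:9]#[C:6]C(F)F`, which bears C6 and C9.

I read the drawing before anything else. N2 carries the ester group and the formal negative charge. N8 is the middle nitrogen, with a methyl and the formal positive charge. N4 carries a methyl. C9 carries a methyl. C6 carries the difluoromethyl group. N4-C9 forms. N2-C6 forms. The product is a five-membered ring with N2, N8, N4, C9 and C6 in it, the N4-N8 double bond has become a single bond, and a carbon-carbon double bond stands where the triple bond was.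

Now I follow the forecaster's reasoning, one step at a time. The forecaster reasoned that the ester group on N2 would temper the dipole somewhat. It judged that the difluoromethyl group would make partner B a willing electrophile. It expected a price from the internal alkyne, with the methyl on N4 passing near the methyl on C9. The forecaster inferred its figure for the barrier from that balance of a reactive dipole against a loaded alkyne.

I go on to the two ends of the ring. The forecaster reasoned that N2 would be the more nucleophilic terminus. It argued that the inductive pull of the difluoromethyl group would make C6 electrophilic, which is probably mistaken, as such a group usually makes the far carbon, here C9, the electrophilic end. It expected N2-C6 to be the shorter forming bond, and it expected N4-C9 to lag. The forecaster guessed one length for each of the two bonds on that reasoning. The forecaster judged the ring closure exothermic, and it concluded that the transition state would be central.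

I leave the guesses there and commit to one order: energy, then lengths, then the rest of the saddle point. Energy needs its terms set. What follows is electronic energy at ωB97M-V/def2-TZVP on geometries from B3LYP-D3(BJ)/def2-SVP in the gas phase wherever nothing else is named, with each barrier counted from the complex of the two partners. The whole step comes with a -55.8 kcal/mol reaction energy in electronic energy between the minima at the two ends of the path at ωB97M-V/def2-TZVP//B3LYP-D3(BJ)/def2-SVP in the gas phase. The saddle point costs a barrier in electronic energy above the complex of the two partners at ωB97M-V/def2-TZVP//B3LYP-D3(BJ)/def2-SVP in the gas phase that comes to 20.3 kcal/mol. The blind forecast of 18.0 kcal/mol for the barrier in electronic energy above the complex of the two partners at ωB97M-V/def2-TZVP//B3LYP-D3(BJ)/def2-SVP in the gas phase came out 2.3 kcal/mol too low.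

Now the geometry of that saddle point. The structure has a single imaginary frequency of 310i cm-1. I begin with the end that carries the methyl on C9. The optimised structure has an N4-C9 distance of 2.15 Å at the transition state. The forecast of 2.32 Å for N4-C9 came out 0.17 Å too long. The ring itself has an N4-C9 distance of 1.42 Å at the product end of the path.

I cross to the ester end of the chain. There the computed structure has an N2-C6 distance of 2.13 Å at the transition state. The forecast of 2.20 Å for N2-C6 came out 0.07 Å too long, which counts as a hit. In the ring I find an N2-C6 distance of 1.44 Å at the product end of the path. I set the two saddle-point values side by side. N4-C9 at the transition state, 2.15 Å, and N2-C6, 2.13 Å, are about the same.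

Lengths are settled. I move on. Charges are IAO charges and bond orders are Wiberg bond orders in the IAO basis, at B3LYP-D3(BJ)/def2-SVP. The two forming bonds show a bond order of 0.34 for N4-C9 at the transition state and a bond order of 0.31 for N2-C6. The bonds already present in the partners show a bond order of 1.36 for N4-N8, a bond order of 2.38 for C9-C6 and a bond order of 1.23 for N8-N2.

I check the charge flow between the partners. Partner A has given up 0.03 e of charge at the transition state, and partner B has taken up 0.03 e of charge at the transition state. Then I look at the motion of the saddle point. Of the stretching of the two forming bonds in the imaginary mode, N4-C9 makes up 63%. Next the path as a whole. Along the path the bonds change in one stage, and along the path N4-C9 and N2-C6 change together.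

How far along are the forming bonds? On average the two forming bonds stand at 31% of their change in bond order at the transition state. N2-C6 and N4-C9 are about equally far along at the transition state. Where on the path does that place the saddle point? The blind forecast that the transition state would be central does not hold: this is an early transition state.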